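The question: for the step `c12n(ccc2cccc1)[C@@H](c1ccccc1)[C@@H](O)C[N:9](C)C.c1c(ccc(F)c1)[CH2:2][Br:4]>>c1c(ccc(c1)[CH2:2][N+:9](C)(C[C@H](O)[C@H](c1ccccc1)n1c2ccccc2cc1)C)F.[Br-:4]`, which bonds change, what does the transition state look like, and how high does the barrier lie?

Two bonds change: N9-C2 forms and C2-Br4 breaks. As drawn, the step is a halide displacement at carbon by a tertiary amine. N9 is the tertiary nitrogen of the substrate. It carries two methyl groups and a methylene group, and that methylene is joined to a carbon bearing a hydroxyl group. The next carbon bears a phenyl ring and the ring nitrogen of an indole. C2 is the methylene carbon of the fluorobenzyl bromide; it bears Br4 and a benzene ring with fluorine para to C2. In the product, N9 carries four carbon groups and a positive formal charge, and Br4 stands as bromide. Every other bond is drawn the same on both sides of the arrow, the hydroxyl group and both stereocentres included.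

What, then, are the dimensions of the reacting atoms? Geometry comes next: the computation returns C2-Br4 at 1.96 Å at the reactant end. The saddle point shows 1.98 Å for N9-C2 and 2.58 Å for C2-Br4 in the transition structure. What angle do the three reacting atoms make? The optimised structure has N9-C2-Br4 at 161° at the saddle point. Beside these stands N9-C2 measuring 1.53 Å at the end of the path.

The electronic side comes next, for which GFN2-xTB gave the Wiberg bond orders and the charges. How far has each bond changed at the saddle point? This structure carries N9-C2 with a bond order of 0.36 at the transition state, beside C2-Br4 with a bond order of 0.44. Which partner gives electrons to the other? The substrate has given up charge at the saddle point, and the fluorobenzyl bromide has taken up charge at the saddle point.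

How high is the step?

Both energies and geometries are those of OrbMol v2, a neural network potential. For the energy, barriers count from the partners' complex, in gas-phase electronic energy, unless noted. The calculation finds a barrier of 24.4 kcal/mol. The barrier rests on a single initial conformer. The potential imitates ωB97M-V with def2-TZVPD.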